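Start with what the drawing tells you: `CC[C:1](=O)[N:3](C)/[CH:9]=[N:8]/c1ccccc1F>>CC[C:1](=O)[N:8](c1ccccc1F)/[CH:9]=[N:3]/C`. Which groups sit on the reacting atoms? C1 is the carbonyl carbon of a propanoyl group, so it carries an oxygen and an ethyl group. N3 bears a methyl group, and N8 bears an ortho-fluorophenyl ring. Between the two nitrogens stands C9, a carbon with a single hydrogen on it.

What has to change across the arrow? Compare the two sides atom by atom. C1-N3 breaks and C1-N8 forms. N3-C9 rises to a double bond, and C9-N8 drops to a single bond. The methyl group stays on N3, and the ring stays on N8.

As drawn, from left to right, this step is a 1,3-shift of an acyl group between the two nitrogens of an amidine.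

Where do the energies come from? The saddle point and the minima on both sides were optimised at B3LYP-D3(BJ)/def2-SVP, and every other level you meet today is a single point on those geometries. So you have two questions to keep in mind. How high is the barrier to this shift, and how far does that number differ from level to level?

Before any energy, fix the convention: here the level is B3LYP-D3(BJ)/def2-SVP in the gas phase, energies are told in electronic energy and a barrier is measured from the reactant at its lowest located minimum, save where something else is named.

Take the shifts now, and begin by keeping the functional and changing the basis set. Going from B3LYP-D3(BJ)/def2-SVP to B3LYP-D3(BJ)/6-31G(d)//B3LYP-D3(BJ)/def2-SVP, in electronic energy in the gas phase, moves the barrier, counted from the reactant at its lowest located minimum, by 0.2 kcal/mol: the two values count as about the same. What happens with a third basis set? Going from B3LYP-D3(BJ)/def2-SVP to B3LYP-D3(BJ)/def2-TZVP//B3LYP-D3(BJ)/def2-SVP, in electronic energy in the gas phase, moves the barrier, counted from the reactant at its lowest located minimum, by 0.1 kcal/mol: the two values count as about the same. And with another functional on the original basis set? Going from B3LYP-D3(BJ)/def2-SVP to ωB97X-D/def2-SVP//B3LYP-D3(BJ)/def2-SVP, in electronic energy in the gas phase, moves the barrier, counted from the reactant at its lowest located minimum, by 0.4 kcal/mol: the two values count as about the same.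

You have the shifts, so what are the barriers themselves? The barrier in electronic energy above the reactant at its lowest located minimum in the gas phase, always with the saddle point and the minima on both sides as optimised at B3LYP-D3(BJ)/def2-SVP, comes to 37.8 kcal/mol at B3LYP-D3(BJ)/def2-SVP, 38.0 kcal/mol at B3LYP-D3(BJ)/6-31G(d), 37.7 kcal/mol at B3LYP-D3(BJ)/def2-TZVP and 38.2 kcal/mol at ωB97X-D/def2-SVP.

Now turn to the two ends of the path, the structure on the left of the arrow and the one on the right. You begin with a reaction energy that comes to 5.1 kcal/mol in electronic energy between the reactant and the product, each at its lowest located minimum at B3LYP-D3(BJ)/def2-SVP in the gas phase. Next comes a reaction energy that comes to 4.7 kcal/mol in electronic energy between the reactant and the product, each at its lowest located minimum at B3LYP-D3(BJ)/6-31G(d)//B3LYP-D3(BJ)/def2-SVP in the gas phase. Then you have a reaction energy that comes to 4.8 kcal/mol in electronic energy between the reactant and the product, each at its lowest located minimum at B3LYP-D3(BJ)/def2-TZVP//B3LYP-D3(BJ)/def2-SVP in the gas phase. The series closes with a reaction energy that comes to 4.0 kcal/mol in electronic energy between the reactant and the product, each at its lowest located minimum at ωB97X-D/def2-SVP//B3LYP-D3(BJ)/def2-SVP in the gas phase.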